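Let us start at the board with what the forecaster has in hand: the two structures, the bonds that change, the level and the medium. It has no number from the calculation, no energy, no distance and no bond order. So we begin where it began, with the drawing alone. We write the step out in full: `N#Cc1ccc([S@:5](=O)[O:3][CH2:1][C:9]#[CH:7])cc1>>N#Cc1ccc([S@@:5](=O)([CH:7]=[C:9]=[CH2:1])=[O:3])cc1`. As drawn, from left to right, this step is a [2,3] rearrangement of a propargyl sulfinate to an allenyl sulfone.

We read the left side first. S5 carries the aryl ring with its cyano group in the para position, one oxygen drawn double, and O3. O3 is joined to the methylene carbon C1, C1 is joined to C9, and C9 is triple-bonded to the terminal carbon C7, which bears one hydrogen. On the right side S5 carries C7 and two oxygens drawn double, while C7, C9 and the methylene end C1 form a chain of two double bonds. So C7-S5 forms and C1-O3 breaks. C9-C1 rises to a double bond, O3-S5 rises to a double bond, and the triple bond C7-C9 becomes a double bond.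

The forecaster pictured one cyclic transition state with a five-atom ring of S5, O3, C1, C9 and C7. It expected the sulfur lone pair to reach across to C7 during the stretching of C1-O3. The forecaster reasoned that the cyano-bearing aryl group should draw electron density from sulfur and lower the barrier. The forecaster argued that a product with two strong sulfur-oxygen bonds should lie well below the reactant. From these arguments the forecaster inferred a figure for the barrier. The forecaster assumed that the two bond changes should be reasonably synchronous. It pictured C1-O3 as substantially stretched and C7-S5 as long and partly formed at the transition state. It guessed a distance for each of these two bonds. The forecaster concluded that the transition state should stand central along the path.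

With that on the board, we turn to the calculation. Before any energy we fix the convention: unless something else is named, an energy here is a free energy (low modes after Grimme, 1 M) at ωB97M-V/def2-TZVP on geometries from B3LYP-D3(BJ)/def2-SVP in the gas phase, and a barrier is counted from the minimum at the reactant end of the path. How high is the climb? The calculation gives a 29.4 kcal/mol barrier in free energy (low modes after Grimme, 1 M) above the minimum at the reactant end of the path at ωB97M-V/def2-TZVP//B3LYP-D3(BJ)/def2-SVP in the gas phase. The blind forecast of 27.0 kcal/mol for the barrier in free energy (low modes after Grimme, 1 M) above the minimum at the reactant end of the path at ωB97M-V/def2-TZVP//B3LYP-D3(BJ)/def2-SVP in the gas phase lies 2.4 kcal/mol under the calculated value. The step as a whole carries a reaction energy of -13.3 kcal/mol in free energy (low modes after Grimme, 1 M) between the minima at the two ends of the path at ωB97M-V/def2-TZVP//B3LYP-D3(BJ)/def2-SVP in the gas phase.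

Now we take the geometry one bond at a time. For the bond that forms we set two points of the path side by side: a C7-S5 distance of 1.80 Å at the product end of the path and a C7-S5 distance of 1.94 Å at the transition state. The forecast of 2.45 Å for C7-S5 is 0.51 Å longer than the calculated value. The bond that breaks opens with a C1-O3 distance of 1.43 Å at the reactant end of the path and reaches a C1-O3 distance of 1.58 Å at the transition state. The forecast of 2.05 Å for C1-O3 is 0.47 Å longer than the calculated value.

For the electronic side we need a second convention: by bond order is meant the Wiberg bond order in the IAO basis, by charge the IAO charge, at B3LYP-D3(BJ)/def2-SVP. Sulfur carries 1.24 e on S5 at the reactant end of the path and 1.66 e on S5 at the transition state. The terminal carbon carries -0.20 e on C7 at the reactant end of the path and -0.36 e on C7 at the transition state. In the ring we also read a bond order of 1.19 for C9-C1, a bond order of 0.85 for O3-S5 and a bond order of 2.08 for C7-C9.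

How far has each drawn bond come? The bond that forms stands at a bond order of 0.61 for C7-S5, and C7-S5 has made 82% of its change in bond order. The bond that breaks stands at a bond order of 0.73 for C1-O3, and C1-O3 has made 22% of its change in bond order. C7-S5 is further along than C1-O3 at the transition state, and along the path C7-S5 changes before C1-O3. So the two bond changes are less synchronous than the forecaster assumed. The path has a single stage. Where, then, does the transition state stand? The two forming and breaking bonds have made 52% of their change in bond order on average at the transition state. The blind forecast that the transition state would be central holds: the saddle point is central.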